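Which bonds change in `FC(F)(F)C[C:7]#[CH:9].C[B:4](C)[Cl:3]>>C[B:4](C)/[CH:9]=[C:7](/CC(F)(F)F)[Cl:3]`, how far has each come at the transition state, and how high is the barrier?

C9 is the alkyne end and bears one hydrogen. C7, the other alkyne carbon, bears a methylene group, and that methylene group bears the trifluoromethyl group. B4 bears two methyl groups and Cl3. Partner A is `[CH:9]#[C:7]CC(F)(F)F`, which bears C7 and C9, and partner B is `C[B:4](C)[Cl:3]`, which bears Cl3 and B4. The step drawn here, read from left to right, is a haloboration of an alkyne, boron and the halogen adding to one side over four centres.

Two bonds form, C9-B4 and C7-Cl3, and one breaks, B4-Cl3. The triple bond C9-C7 is drawn as a double bond in the product. Cl3 passes from B4 to C7 in the same step, and boron ends on the carbon with the hydrogen.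

Three questions stand open. How stretched are these bonds at the saddle point? Do the two bonds to Cl3 change as one event? Which partner gives up electrons, and what does it cost to bend each partner into shape?

By bond order is meant the Wiberg bond order in the IAO basis, by charge the IAO charge, at B3LYP-D3(BJ)/def2-SVP. The optimised structure, with a single imaginary frequency of 326i cm-1, has lengths of 1.72 Å for C9-B4 and 2.46 Å for C7-Cl3 and 2.03 Å for B4-Cl3 at the transition state. The ends of the path give the scale: B4-Cl3 at 1.80 Å at the reactant end of the path, then C9-B4 at 1.57 Å at the product end of the path and C7-Cl3 at 1.77 Å. How far has each bond come? C9-B4 stands at 61% of its change in bond order at the transition state, B4-Cl3 stands at 39% of its change in bond order, and C7-Cl3 stands at 22% of its change in bond order. Where does the saddle point lie? On average the three forming and breaking bonds stand at 41% of their change in bond order, and the saddle point is central. As for Cl3, along the path B4-Cl3 and C7-Cl3 change together, and the path has a single stage.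

On the electrons, the calculation finds that partner A has given up 0.28 e of charge at the transition state, and partner B has taken up 0.28 e of charge at the transition state. Between the frontier orbitals of the two partners, the gap from the HOMO of partner B to the LUMO of partner A at B3LYP-D3(BJ)/def2-SVP, 8.3 eV, is larger than the gap from the HOMO of partner A to the LUMO of partner B at B3LYP-D3(BJ)/def2-SVP, 7.2 eV.

Energies come next. What follows is free energy (low modes after Grimme, 1 atm) at ωB97M-V/def2-TZVP on geometries from B3LYP-D3(BJ)/def2-SVP in the gas phase, with each barrier counted from the separated molecules, wherever nothing else is named. What does the bending cost in each partner? The electronic distortion energy of partner A at B3LYP-D3(BJ)/def2-SVP in the gas phase, 15.0 kcal/mol, is smaller than that of partner B, 26.7 kcal/mol. Once bent, the two partners meet with an electronic interaction energy of -26.5 kcal/mol between the two distorted partners at the transition state at B3LYP-D3(BJ)/def2-SVP in the gas phase.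

How high is the step, then? The calculation puts it at a barrier that comes to 32.9 kcal/mol above the separated molecules, in free energy (low modes after Grimme, 1 atm) at ωB97M-V/def2-TZVP//B3LYP-D3(BJ)/def2-SVP in the gas phase. And where does it end? The step closes with a 3.2 kcal/mol reaction energy between the separate, relaxed molecules of the two sides, in free energy (low modes after Grimme, 1 atm) at ωB97M-V/def2-TZVP//B3LYP-D3(BJ)/def2-SVP in the gas phase.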